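`[Au+:2]<-1(<-[P:3](C(C)C)(C(C)C)C(C)C)<-[C:4](c2c(N)nc(N)nc2[O:5]Cc2ccc(OC)cc2)#[C:1]1C`

The organic partner is a pyrimidine with amino groups on the ring, a para-methoxybenzyl ether through O5, and a propynyl group on the neighbouring ring carbon, and its alkyne, C4-C1, is held side-on by gold, Au2. Here is the step: `[Au+:2]<-1(<-[P:3](C(C)C)(C(C)C)C(C)C)<-[C:4](c2c(N)nc(N)nc2[O:5]Cc2ccc(OC)cc2)#[C:1]1C>>[Au:2]([c:4]1c2c(nc(N)nc2N)[o+:5](Cc2ccc(cc2)OC)[c:1]1C)<-[P:3](C(C)C)(C(C)C)C(C)C`.

The step is the attack of an ortho heteroatom on an aryl alkyne bound to gold. An arrow in the drawing shows a ligand atom that lends electrons to the metal, and neighbouring carbons with arrows are held side-on as one unit. The source of both geometries and energies is OrbMol v2, which is a neural network potential. The ligands of Au2 at the start include triisopropylphosphine, and the alkyne is the other partner on the metal. As the drawing has it, C1-O5 forms, and Au2-C1 breaks. The end structure has a furan ring fused to the pyrimidine, with gold on C4, the methyl group on C1 and the benzyl group still on O5. The whole is a singly charged cation, computed without a counterion.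

The forecaster was given the structures, the type of step, the method and a remark on the start, but no number. The forecaster pictured the metal already slipped toward C4, with the methyl-bearing C1 better able to carry positive charge (probably a mistake, as the ring's amino and ether donors favour that charge on C4), and the phosphine opposite the alkyne, making the cation a somewhat softer acid yet strengthening the gold bond to C4 in the product. It rated O5 a poor nucleophile, an ether oxygen sharing its lone pair with an electron-poor diazine ring, though the amino groups returned considerable density and the para-methoxybenzyl group could help stabilise the developing oxonium. The geometry looked awkward too, with the alkyne forced to bend strongly and O5 approaching in the ring plane, and from this it settled on a moderate barrier reached with substantial slippage of gold toward C4. It placed the saddle point central to slightly late, the product being a high-energy oxonium. For the overall energy it set the new carbon-oxygen bond, the gold-carbon sigma bond and the furan-like aromatic ring against the lost alkyne pi bond and the trivalent oxygen cation, and in the mistaken belief that the amino groups spread that charge, which resonance cannot move from O5 onto them, it committed to a roughly thermoneutral, slightly downhill step.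

Energy first, then geometry. OrbMol v2 imitates ωB97M-V/def2-TZVPD; a small network taught at that level on similar steps corrected the electronic energies. Zero-point energy is left out of the electronic energies. Gas-phase electronic energy is meant, measured from the first minimum. The calculation places a saddle point 23.3 kcal/mol above the start. A single starting conformer lies behind the barrier. On the barrier the forecaster gave 14.0 kcal/mol, which is 9.3 kcal/mol too low. Counted from the start, the final form is 19.1 kcal/mol higher. That leaves 4.2 kcal/mol for the reverse step. The guess for end minus start, -2.0 kcal/mol, was 21.1 kcal/mol too low.

On to the geometry. Au2-C4 moves from 2.33 Å in the reactant form to 2.10 Å in the transition structure and to 2.07 Å in the product form, while C4-C1 is 1.23 Å in the reactant form, 1.28 Å in the transition structure and 1.33 Å in the product form. The angle Au2-C4-C1 reads 116° at the transition state, against 71° in the reactant form and 125° in the product form, and the angle P3-Au2-C4 passes from 178° at the saddle point to 179° in the product form. C1-O5 is 1.90 Å at the transition state and 1.51 Å in the product form. On C1-O5 at the saddle point the forecaster named 2.00 Å, which is 0.10 Å too long. Au2-C1 is 2.25 Å in the reactant form, 2.90 Å at the transition state and 3.04 Å in the product form. The guess that gold had already slipped toward C4 did not hold for the reactant form, where it sits nearer C1. On Au2-C1 at the saddle point the forecaster gave 2.60 Å, which is 0.30 Å too short.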